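`C[S@:3](=[O:5])[S:9][CH2:4]CC#N`

Ring of the step: five atoms, H4, C4, S9, S3 and O5, in `C[S@:3](=[O:5])[S:9][CH2:4]CC#N>>C[S:3][OH:5].N#CC[CH:4]=[S:9]`. As drawn, from left to right, this step is a syn elimination of a thiosulfinate over five centres, giving a thiocarbonyl compound and a sulfenic acid.

Left side, one molecule, `C[S@:3](=[O:5])[S:9][CH2:4]CC#N`: a thiosulfinate, with S9 singly bonded to both S3 and C4, and O5 double-bonded to S3. H4 is one of the two hydrogens on C4, which also carries a cyanomethyl group. S3 carries a methyl group and is drawn as a stereocentre.

Right side, two molecules. `C[S:3][OH:5]` is the sulfenic acid, with O5 as its hydroxyl oxygen and S3 bearing no stereo mark. `N#CC[CH:4]=[S:9]` is the thiocarbonyl compound, with S9 as its terminal sulfur and a single hydrogen left on C4.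

One bond is new: H4-O5. Two bonds are gone: H4-C4 and S9-S3. C4-S9 rises to a double bond. S3-O5 drops to a single bond. With S9-S3 gone, S3 and O5 belong to one product, and C4 and S9 to the other.

Energies, geometries and harmonic frequencies alike come from B3LYP-D3(BJ)/def2-SVP, gas phase; for both reaction energies the reactant side's energy is taken off the product side's: a difference between the separate, relaxed molecules of the two sides; the class is one in which one molecule becomes two; 298.15 K, every species an ideal gas at 1 atm. For this step the calculation gives a reaction energy of 21.0 kcal/mol in electronic energy and of 5.6 kcal/mol in free energy: its correction is -15.4 kcal/mol. The entropy term alone comes to -13.4 kcal/mol: two molecules move and turn freely where one did, and what was vibration is now free motion; beside the entropy term stands -2.0 kcal/mol of zero-point energy and thermal enthalpy. Over all 8,144 computed steps in which one molecule becomes two, whatever their class, none larger than 24 non-hydrogen atoms, the median correction is -15.1 kcal/mol, four in five from -17.1 kcal/mol to -13.3 kcal/mol; where no class is known, take 15.1 kcal/mol off the electronic reaction energy and keep a margin of 2.0 kcal/mol. The margin is too narrow for some kinds of splitting, though, which take off about 18 kcal/mol. Narrowed to this class (83 counted steps) the median correction is -14.2 kcal/mol and four in five fall between -15.4 kcal/mol and -13.5 kcal/mol; this step lies at the lower end of that range. The reaction energy in free energy of a further step of this class is estimated by its electronic reaction energy less 14.2 kcal/mol, the margin being 1.2 kcal/mol, as far as that range reaches from the median; neither margin says how accurate a reaction energy is at this level: each measures the spread of the correction. Worked on this step, the rule by the count of molecules gives 5.9 kcal/mol; computed: 5.6 kcal/mol; 0.3 kcal/mol apart, inside the count's margin of 2.0 kcal/mol. Worked with the class's median, 21.0 kcal/mol less 14.2 kcal/mol comes to 6.8 kcal/mol, 1.2 kcal/mol from the computed 5.6 kcal/mol, inside the class's margin of 1.2 kcal/mol; the nearer estimate is the coarser one.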